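`COC(OC)[CH2:5][C:4][N:6](C)C`

H5-C4 has to form and H5-C5 has to break in `COC(OC)[CH2:5][C:4][N:6](C)C>>COC(OC)/[CH:5]=[CH:4]/[N:6](C)C`. As drawn, from left to right, this step is a 1,2-shift of hydrogen in a singlet carbene. Read from the left, the reactant starts at a carbon carrying two methoxy groups and one hydrogen. This acetal carbon has no label of its own, and its remaining bond goes to C5. C5 is a methylene carbon: it bears H5, another hydrogen and the acetal carbon, and its fourth bond goes to C4. C4 is the carbene centre. As drawn it has two bonds and no hydrogen, one to C5 and one to N6. N6 carries two methyl groups and no hydrogen: a dimethylamino group on the carbene carbon. The whole molecule counts seven carbons, two oxygens and one nitrogen, with no ring anywhere and no formal charge.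

Three atoms carry the drawn change: H5, C5 and C4. The two methoxy groups, the acetal carbon, the two methyl groups and the other hydrogen on C5 keep their bonds as drawn. H5 stays between the same two neighbouring carbons, leaving C5 for C4. C5-C4 rises to a double bond. C4-N6 is drawn as a single bond on both sides. Every atom of the reactant is still present in the product, an isomer of it and an enamine. New in it are H5-C4 and the double bond between C5 and C4: C4 now bears the former H5 and N6, C5 bears its remaining hydrogen and the acetal carbon, and the dimethylamino group and the acetal carbon are drawn on opposite sides of that double bond.

Both barriers count from the reactant at its lowest located minimum, at B3LYP-D3(BJ)/def2-SVP in the gas phase, with geometries and harmonic frequencies of that level; in this class one molecule passes through the saddle point. Vibrations keep half a quantum each even at absolute zero: the zero-point energy; its change on the way to the saddle point goes into the barrier. 30.4 kcal/mol in electronic energy, 27.9 kcal/mol with zero-point energy: a correction of -2.5 kcal/mol. In the 117 reactions counted for this class the median correction is -2.0 kcal/mol, four in five from -2.6 kcal/mol to -1.6 kcal/mol. Taking 2.0 kcal/mol off the electronic barrier of each of these reactions gave the one with zero-point energy to within 0.6 kcal/mol in at least four cases in five: the margin to keep. Here: 30.4 kcal/mol less 2.0 kcal/mol leaves 28.4 kcal/mol, against 27.9 kcal/mol computed: 0.5 kcal/mol apart, inside the margin.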